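What sits at the atoms that react? In the azide `FC(F)(F)c1ccc([N:2]=[N+:7]=[N-:6])cc1`, N2 carries a benzene ring with a trifluoromethyl group at the para position. N2 is bonded to N7, and N7 to the terminal N6; as drawn, N7 bears a formal positive charge and N6 a formal negative charge. In the second molecule, `FC(F)(F)[C:1]#[N:9]`, C1 carries a trifluoromethyl group and is joined by a triple bond to the terminal N9.

What comes out of the two? The one product is `FC(F)(F)c1ccc(-[n:2]2[n:7][n:6][n:9][c:1]2C(F)(F)F)cc1`.

The step drawn here, read from left to right, is a 1,3-dipolar cycloaddition of an organic azide to a cyano group.

Which bonds are new on the product side? N2-C1 forms between the aryl-bearing nitrogen of the azide and the carbon of the cyano group. N6-N9 forms between the terminal nitrogen of the azide and the nitrogen of the cyano group. The product holds a five-membered ring of four nitrogens and one carbon. The sequence round it is N2, N7, N6, N9, C1.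

Which bonds are gone? No bond between the labelled atoms is drawn as broken. C1-N9, a triple bond in the cyano group, is a ring bond in the product. N7-N6, a double bond between two charged atoms in the azide, is a ring bond as well, and the product is drawn with no formal charges.

Which way round do the two molecules join? N2 and C1 are ring neighbours in the product, with the benzene ring on N2 and the trifluoromethyl group on C1 at adjacent positions, and N9 stands next to C1 and N6.

A reaction energy is the difference between the separate, relaxed molecules of the two sides; the geometries come from B3LYP-D3(BJ)/def2-SVP and stay the same at both levels; all energies are electronic energies in the gas phase.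

At M06-2X/def2-TZVP this step's reaction energy is -30.7 kcal/mol; at ωB97M-V/def2-TZVP it is -34.0 kcal/mol; that is a shift of -3.3 kcal/mol.

For this class (31 counted steps), the median shift is -3.2 kcal/mol, with eight of ten between -4.2 kcal/mol and -2.4 kcal/mol; this step is among those counted and lies inside that span.

Given a further step of the class, the reaction energy at ωB97M-V/def2-TZVP is estimated as the one at M06-2X/def2-TZVP less 3.2 kcal/mol, with a margin of 1.0 kcal/mol, that span's farthest reach from its median; the margin tells how well the one level can stand in for the other in this class, not how accurate either is.

On this step: -30.7 kcal/mol less 3.2 kcal/mol gives -33.9 kcal/mol; the value computed at ωB97M-V/def2-TZVP is -34.0 kcal/mol; the two values lie 0.1 kcal/mol apart, inside the margin; taken over unchanged, the value at M06-2X/def2-TZVP would lie 3.3 kcal/mol from the one at ωB97M-V/def2-TZVP.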